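We put the step on the board, `C/[CH:1]=[CH:8]/[CH:3]=[CH:6]/Cl.FC[CH:9]=[O:4]>>C[C@@H:1]1[CH:8]=[CH:3][C@H:6](Cl)[O:4][C@@H:9]1CF`, and we start with what sits on the reacting atoms. Along the four-carbon stretch C1, C8, C3, C6, a methyl group stands on C1 and a chlorine atom on C6. In the aldehyde, a fluoromethyl group stands on C9, and O4 is the carbonyl oxygen.

Now we pair up the ends. C1 meets C9, so the methyl and fluoromethyl groups land on neighbouring ring atoms. C6 meets O4, so the ring carbon C6 carries both the chlorine atom and the oxygen. Two bonds form, C1-C9 and C6-O4, and the product is a six-membered ring containing O4. Reading across the drawing, C1-C8 drops to a single bond, C3-C6 drops to a single bond, C9-O4 drops to a single bond, and C8-C3 rises to a double bond.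

The step drawn here, read from left to right, is a hetero-Diels-Alder reaction of a diene with a heterodienophile.

The saddle point and the minima on both sides are optimised at B3LYP-D3(BJ)/def2-SVP, and each other level here is a single point on those structures. At the saddle point the reacting atoms form a ring of six atoms, endo in shape.

That leaves us three questions for the board. How high is the saddle point? How much energy separates the two ends of the step? And how far do those numbers differ from level to level?

What follows is electronic energy at B3LYP-D3(BJ)/def2-SVP in the gas phase, with each barrier counted from the separated molecules, wherever nothing else is named.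

We begin where the structures were found. The calculation assigns the saddle point a barrier of 16.6 kcal/mol in electronic energy above the separated molecules at B3LYP-D3(BJ)/def2-SVP in the gas phase. For the whole step we write down a reaction energy of -31.4 kcal/mol in electronic energy between the separate, relaxed molecules of the two sides at B3LYP-D3(BJ)/def2-SVP in the gas phase.

Next we keep the structures and turn to the two single points.

The first of these single points gives the saddle point a barrier of 18.5 kcal/mol in electronic energy above the separated molecules at M06-2X/6-31G(d)//B3LYP-D3(BJ)/def2-SVP in the gas phase. The whole step there comes to a reaction energy of -37.3 kcal/mol in electronic energy between the separate, relaxed molecules of the two sides at M06-2X/6-31G(d)//B3LYP-D3(BJ)/def2-SVP in the gas phase. We note the shift on the board: in electronic energy in the gas phase, the change from B3LYP-D3(BJ)/def2-SVP to M06-2X/6-31G(d)//B3LYP-D3(BJ)/def2-SVP raises the barrier, counted from the separated molecules, by 1.9 kcal/mol.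

Now the second single point, on those same structures. Here the saddle point carries a barrier of 14.6 kcal/mol in electronic energy above the separated molecules at PBE0-D3(BJ)/def2-SVP//B3LYP-D3(BJ)/def2-SVP in the gas phase. The whole step comes to a reaction energy of -38.3 kcal/mol in electronic energy between the separate, relaxed molecules of the two sides at PBE0-D3(BJ)/def2-SVP//B3LYP-D3(BJ)/def2-SVP in the gas phase. We add the last entry beside the other shift: in electronic energy in the gas phase, the change from B3LYP-D3(BJ)/def2-SVP to PBE0-D3(BJ)/def2-SVP//B3LYP-D3(BJ)/def2-SVP lowers the barrier, counted from the separated molecules, by 2.0 kcal/mol. Outside that comparison, ωB97M-V/def2-TZVP, which benchmarks usually find more accurate, gives this step a barrier of 22.3 kcal/mol and a reaction energy of -30.1 kcal/mol on the same geometries.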